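The tert-butyl member: `C[CH2:8][OH:5].CC(C)(C)[C:1](C(F)(F)F)=[O:9]>>C[CH:8]=[O:5].CC(C)(C)[C@@H:1](C(F)(F)F)[OH:9]`

The 1,3-dioxolan-2-yl member: `C[CH2:8][OH:5].FC(F)(F)[C:1](C1OCCO1)=[O:9]>>C[CH:8]=[O:5].FC(F)(F)[C@H:1](C1OCCO1)[OH:9]`

As drawn, from left to right, either reaction is an uncatalysed transfer of two hydrogens from an alcohol to a carbonyl group.

Same in both: ethanol is the alcohol, with C8 carrying O5 and H8, and O5 carrying H5. Same on the other side too: a ketone whose carbonyl carbon C1 is double-bonded to O9 and carries a trifluoromethyl group. Two bonds form and two break. H8-C8 breaks and H8-C1 forms, so H8 ends up on the ketone carbon. O5-H5 breaks and H5-O9 forms, so H5 ends up on the ketone oxygen. C8-O5 rises to a double bond and C1-O9 drops to a single bond. The one thing that changes between the members is the other group on C1, bonded directly to the atom that takes up H8. In the tert-butyl member that group is a tert-butyl group, a carbon carrying three methyl groups. In the 1,3-dioxolan-2-yl member it is a 1,3-dioxolan-2-yl group, attached through the ring carbon that stands between the two ring oxygens. That ring has five atoms: three carbons and two oxygens. Products: acetaldehyde from ethanol in both, plus a secondary alcohol in which C1 carries the former H8, the O9-H5 hydroxyl group, the trifluoromethyl group and the member's own group.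

The kind of energy and the level stay the same throughout: electronic energy, at B3LYP-D3(BJ)/def2-SVP; a gap is called only where it is larger than 1.0 kcal/mol; a barrier means, for both members, the height above the separated molecules; each structure is the one optimised in the gas phase, with the solvent model added by a single-point calculation.

In the gas phase, the tert-butyl member has a barrier of 15.3 kcal/mol and the 1,3-dioxolan-2-yl member one of 10.0 kcal/mol; the gap is 5.3 kcal/mol, and the lower barrier is the 1,3-dioxolan-2-yl member's.

In a conductor-like polarizable continuum model of acetonitrile the calculation gives 17.5 kcal/mol for the tert-butyl member and 12.3 kcal/mol for the 1,3-dioxolan-2-yl member, a gap of 5.2 kcal/mol with the 1,3-dioxolan-2-yl member as the lower.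

From the gas phase to the conductor-like model of acetonitrile the tert-butyl member's barrier moves by +2.2 kcal/mol and the 1,3-dioxolan-2-yl member's by +2.3 kcal/mol; taken as the 1,3-dioxolan-2-yl member's barrier less the tert-butyl member's, the gap is -5.3 kcal/mol in the gas phase and -5.2 kcal/mol in the conductor-like model of acetonitrile, a move of 0.1 kcal/mol.

Among 251 counted pairs that 227 reactions of the class form, barriers move by 2.4 kcal/mol in the median, gaps by 0.4 kcal/mol, each taken without its sign; in eight of ten pairs the gap moves by 0.9 kcal/mol at most; where the gap is called in the gas phase, in 135 pairs, the order holds in the conductor-like model of acetonitrile in 110, turns in none and is too close to call in 25; the count takes in this pair too.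

When a further pair of the class is taken up, carry the gap over from the gas phase to the conductor-like model of acetonitrile unchanged and allow 0.9 kcal/mol, which covers eight cases of ten; the barriers themselves move at least twice as far: 2.4 kcal/mol in the median against 0.4 kcal/mol; none of these numbers says how accurate the continuum model is.

Worked on this pair: a move of 0.1 kcal/mol, within the allowance of 0.9 kcal/mol; the 1,3-dioxolan-2-yl member has the lower barrier in the gas phase and in the conductor-like model of acetonitrile alike: the order holds.

How often such an estimate holds was counted on some computed cases of the class; for further cases it may hold less often.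

Outside that comparison, on the same geometries, the more reliable ωB97M-V/def2-TZVP gives gas-phase barriers of 24.9 kcal/mol for the tert-butyl member and 20.1 kcal/mol for the 1,3-dioxolan-2-yl member.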